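In `[N-:8]=[N+:1]=[N:3][c:9]1cccc(-c2cccc(Cl)c2)[n:6]1`, both ring neighbours of the pyridine nitrogen N6 carry a substituent. On one side stands C9, which bears the azide group through N3. The azide chain runs from N3 through N1 to the terminal atom N8, with a formal positive charge on N1 and a formal negative charge on N8. On the other side of N6 stands an unlabelled ring carbon, which bears a chlorophenyl group through a single carbon-carbon bond. The chlorine atom lies meta to that bond between the two rings. The three remaining carbons of the pyridine ring each carry hydrogen, and N6 itself carries no substituent. The reacting atoms therefore lie in one molecule, and the aryl group stands directly beside N6.

The whole change is a ring closure within this molecule: nothing is added or lost, and reactant and product are isomers. The terminal azide nitrogen reaches the pyridine nitrogen, and the new bond N6-N8 forms. In the same step, C9-N3, drawn as a single bond in the reactant, gains double-bond character as part of the new ring. No bond breaks in the drawn change, and the product is drawn with no formal charges.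

The product, `Clc1cccc(-c2ccc[c:9]3[n:3][n:1][n:8][n:6]23)c1`, is bicyclic: a six-membered ring is fused to a five-membered ring of four nitrogen atoms and one carbon atom. Going round the new ring from C9, the atoms are N3, N1, N8 and N6, and C9 and N6 are the two fusion atoms. N6 now has three ring bonds. The chlorophenyl group stays on the same carbon, which is now the neighbour of the fusion nitrogen N6, and its chlorine atom remains meta to the bond between the rings. The three hydrogen-bearing carbons stay in the six-membered ring.

40 reactions that we have computed ourselves make up a card of this reaction's class: each, as drawn, an azide-tetrazole ring closure, each with a path that joins its two ends; all of them start from a 2-azidopyridine with a group at position 6. The level is ωB97M-V/def2-TZVP//B3LYP-D3(BJ)/def2-SVP in the gas phase, the energies are electronic, and a barrier counts from the minimum at the reactant end of the path. From 19.6 kcal/mol to 22.3 kcal/mol run the middle eight tenths of the card's barriers; the median of all is 20.2 kcal/mol. With each member left out in turn, the median of the others misses its barrier by 0.9 kcal/mol on the mean and comes within two kcal/mol for 88% of them. Left out in its turn, this reaction is given 20.2 kcal/mol. The barrier from the calculation itself is 19.9 kcal/mol. Against the card's middle eight tenths this barrier lies inside the span. The estimate missed by 0.3 kcal/mol, too high; that is smaller than the card's mean error of 0.9 kcal/mol. At the saddle point, for N6-N8 the card's middle eight tenths run from 1.89 Å to 1.98 Å, the card's estimate is 1.96 Å, the calculated length 1.96 Å. By how far its bonds have changed, this is an early transition state.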